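The molecule as drawn is a spiro compound: a cyclopentane ring shares one carbon with a five-membered ring made of three oxygens in a row, a methylene group and the shared carbon.

`C1CC[C:9]2(C1)[O:1][O:7][O:8][CH2:3]2>>[O+:8]([O-:7])=[CH2:3].C1CC[C:9](=[O:1])C1`

Two ring bonds break, C3-C9 and O7-O1. The fragments drawn are cyclopentanone and a carbonyl oxide made of the methylene group and two oxygens.

Where the path ends, the product molecules lie side by side in one complex.

The Wiberg bond orders (IAO basis, at B3LYP-D3(BJ)/def2-SVP) of the bonds that change, each at the reactant end of the path, at the transition state and at the product end: C3-C9 0.95, 0.51, 0.00; O7-O1 0.97, 0.34, 0.01; C3-O8 0.98, 1.20, 1.57; O1-C9 0.94, 1.46, 1.81.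

O7-O1 joins the middle oxygen of the chain to the oxygen on the spiro carbon, and C3-C9 joins the methylene carbon to that spiro carbon. In the calculation, among the bonds that form or break the one furthest along at the transition state is O7-O1, which breaks, at 65% of its change in bond order; the one least far along is C3-C9, which breaks, at 47%.

C3-C9 makes up 84% of the stretching of the two breaking bonds in the transition state's imaginary mode (457i cm-1): the largest share.

Atom by atom, the IAO charge, at B3LYP-D3(BJ)/def2-SVP, in e at the reactant end of the path, the transition state, the product end: C3 -0.05, -0.04, 0.05; O8 -0.20, 0.02, 0.06; O7 -0.05, -0.22, -0.45; O1 -0.21, -0.35, -0.44; C9 0.21, 0.27, 0.40.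

O7 is the middle oxygen of the three and is drawn with the negative formal charge in the carbonyl oxide. The computed charges show that among the labelled atoms O7 has become more negative by 0.17 e on the way to the transition state, more than any other.

O8 is the oxygen bonded to the methylene carbon C3, drawn with the positive formal charge in the carbonyl oxide. It is an end of neither breaking bond and sits next to both, bonded to O7 on one side and to C3 on the other. By the calculation, among the labelled atoms O8 has become more positive by 0.22 e on the way to the transition state, more than any other.

Of the whole shift in charge on the labelled atoms about half lies before the transition state.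

For the opening of the trioxolane ring into the ketone and the carbonyl oxide the calculation gives a barrier of 29.2 kcal/mol in electronic energy above the reactant at its lowest located minimum at ωB97M-V/def2-TZVP//B3LYP-D3(BJ)/def2-SVP in the gas phase. ωB97M-V/def2-TZVP puts the barriers of this class too high, and here B3LYP-D3(BJ)/def2-SVP happens to be the better guide: in the gas phase it gives this step an electronic barrier of 19.3 kcal/mol above the reactant at its lowest located minimum.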